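The step under discussion is drawn as `c1(NC(Nc2ccc(C#N)cc2)=O)cc([C@@H](C(F)(F)F)[CH2:4])ccc1N1C[C@H](C)C[C@H](C)C1.[CH2:5]=[CH:7]C#N>>c1(c(N2C[C@H](C)C[C@H](C)C2)ccc(c1)[C@@H](C(F)(F)F)[CH2:4][CH2:5][CH:7]C#N)NC(Nc1ccc(C#N)cc1)=O`. In the substrate, C4 is a methylene end carrying the unpaired electron, and the carbon next to it bears a trifluoromethyl group and a benzene ring. In the acrylonitrile, C5 is the unsubstituted methylene end of the double bond, and C7 carries the cyano group. In kind, the step is an addition of a carbon radical to an alkene with an acceptor group. As drawn, C4-C5 forms and C5-C7 turns into a single bond, and the unpaired electron of the product stands on C7, beside the cyano group. The drawing leaves two matters of geometry open. How long is C4-C5 in the transition state, and how does C5-C7 there compare with the same bond on the two sides of the step? The new bond appears with C4-C5 at 2.32 Å at the saddle point, against C4-C5 measuring 1.54 Å at the path's end. For the carbon-carbon bond of the acrylonitrile, the calculation places C5-C7 measuring 1.33 Å at the reactant end, C5-C7 measuring 1.36 Å at the saddle and C5-C7 measuring 1.49 Å in the path's last minimum. Two energetic questions remain: how high is the barrier, and where does the step end? Behind both geometries and energies stands a neural network potential named OrbMol v2. From here on, the measure is gas-phase electronic energy, from the complex of the two partners. The addition faces a barrier that comes to 7.4 kcal/mol. For the step as a whole, the calculation yields a -29.4 kcal/mol reaction energy between the two end minima. Only one starting conformer and arrangement of the partners was followed. The potential was trained to match ωB97M-V/def2-TZVPD.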